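`C[C:2](=[O:7])/[CH:5]=[C:1](/Cl)[CH3:8]`

The reacting atoms lie along one chain. C2 is a carbonyl carbon that carries a methyl group and the oxygen O7. C5, with one hydrogen, joins C2 to C1 and is double-bonded to C1. C1 carries the chlorine atom and a second methyl group, whose carbon is C8. One hydrogen of that group is named H8. The reaction as drawn is `C[C:2](=[O:7])/[CH:5]=[C:1](/Cl)[CH3:8]>>C/[C:2]([OH:7])=[CH:5]/[C:1](Cl)=[CH2:8]`. The step drawn here, read from left to right, is a [1,5] sigmatropic shift of hydrogen from a methyl group, cis to the carbonyl group, to the oxygen of an enone or enal, giving a dienol.

The drawing names the bonds that must change: H8-O7 forms and H8-C8 breaks. Seen from the moving atom, the drawing takes H8 from C8, at one end of the chain, to O7, at the other. Along the chain, C8-C1 rises to a double bond, C5-C2 rises to a double bond, C1-C5 drops to a single bond and C2-O7 drops to a single bond. The same carbons are linked in the same sequence on both sides of the arrow. On the right-hand side C2 carries a hydroxyl group made up of O7 and the former H8, C5 keeps its hydrogen, C1 keeps its chlorine atom, and C8 is a methylene end on C1. Energies and the place of the transition state have to come from the calculation.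

In what comes next, unless the sentence names something else, read every energy as electronic energy at B3LYP-D3(BJ)/def2-SVP in the gas phase and every barrier as measured from the minimum at the reactant end of the path. Further, the bond orders are of Wiberg's kind, in the IAO basis. Along the path the bonds change in one stage. The atoms to look at are H8, O7 and C8. At 3% of the stretch of the path in which the bonds change, the electronic energy at B3LYP-D3(BJ)/def2-SVP in the gas phase is 11.1 kcal/mol above the minimum at the reactant end of the path, with H8-O7 at 1.80 Å (bond order 0.06), H8-C8 at 1.10 Å (0.86).

How high does the climb go? The climb comes out as a barrier of 27.4 kcal/mol in electronic energy above the minimum at the reactant end of the path at B3LYP-D3(BJ)/def2-SVP in the gas phase. Beside it stands a barrier of 29.9 kcal/mol in electronic energy above the minimum at the reactant end of the path at ωB97M-V/def2-TZVP//B3LYP-D3(BJ)/def2-SVP in the gas phase.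

Where does the transition state lie? 42% of the stretch of the path in which the bonds change lies before the transition state. How far have the two changing bonds moved at that place? At the transition state the two forming and breaking bonds stand, on average, at 54% of their change in bond order; under 40% counts as early and over 60% as late, so it is central; the per cent of the stretch measures something else, the place on the way. And the lengths of H8-O7 and H8-C8 there? At 42% of the stretch of the path in which the bonds change, the electronic energy at B3LYP-D3(BJ)/def2-SVP in the gas phase is 27.4 kcal/mol above the minimum at the reactant end of the path, with H8-O7 at 1.24 Å (bond order 0.43), H8-C8 at 1.41 Å (0.42).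

Return now to H8, O7 and C8. At 96% of that stretch the energy is 15.6 kcal/mol, with H8-O7 at 0.98 Å (bond order 0.77), H8-C8 at 1.89 Å (0.07). From the point at 96% of that stretch the energy has 3.6 kcal/mol yet to fall to the minimum at the product end of the path. The step comes out with a 12.0 kcal/mol reaction energy in electronic energy between the minima at the two ends of the path at B3LYP-D3(BJ)/def2-SVP in the gas phase.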